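The 4-(trifluoromethyl)phenyl member is drawn as `FC(F)(F)c1ccc([C:3](/[CH:6]=[CH:1]\[CH3:2])=[O:7])cc1>>FC(F)(F)c1ccc(/[C:3](=[CH:6]/[CH:1]=[CH2:2])[OH:7])cc1`, and the 4-methoxyphenyl member as `COc1ccc([C:3](/[CH:6]=[CH:1]\[CH3:2])=[O:7])cc1>>COc1ccc(/[C:3](=[CH:6]/[CH:1]=[CH2:2])[OH:7])cc1`. The pair shown is made of two reactions of a single class: each time, from left to right as drawn, a [1,5] sigmatropic shift of hydrogen from a methyl group, cis to the carbonyl group, to the oxygen of an enone or enal, giving a dienol.

Both reactions share one labelled chain of atoms, C2, C1, C6, C3 and O7, and in both H2 changes its partner within that chain. On the left-hand side of each stands an enone: O7 is the carbonyl oxygen on C3, C3 is joined to the alkene carbon C6, C6 is double-bonded to C1, and C1 carries the methyl carbon C2, which holds H2. On the right-hand side stands a dienol, in which O7 is a hydroxyl oxygen and C2 is a methylene end. Between the two sides, H2-O7 forms and H2-C2 breaks. C2-C1 rises to a double bond and C6-C3 rises to a double bond, while C1-C6 drops to a single bond and C3-O7 drops to a single bond.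

The one group that is changed stands on C3, on both sides of each reaction: a 4-(trifluoromethyl)phenyl group in the 4-(trifluoromethyl)phenyl member, a 4-methoxyphenyl group in the 4-methoxyphenyl member. Its ring is bonded directly to C3, an atom whose bonds change. The part that differs, the trifluoromethyl group or the methoxy group, stands further off, on the ring carbon para to the one bonded to C3.

Either member's reaction energy is a difference between the reactant and the product, each at its lowest located minimum: right-hand side less left-hand side; the four reaction energies are computed at B3LYP-D3(BJ)/def2-SVP for the gas phase; neither kind of energy has structures of its own: structures and harmonic frequencies are those of B3LYP-D3(BJ)/def2-SVP; two reaction energies within 1.0 kcal/mol of each other are too close to call; otherwise the more negative one is named as the lower; in the free energies the temperature is 298.15 K and each molecule is an ideal gas at 1 atm. In electronic energy the reaction energy of the 4-(trifluoromethyl)phenyl member is 9.2 kcal/mol and that of the 4-methoxyphenyl member 10.7 kcal/mol; the difference comes to 1.5 kcal/mol, and the lower value belongs to the 4-(trifluoromethyl)phenyl member. In free energy, 9.8 kcal/mol is computed as the reaction energy of the 4-(trifluoromethyl)phenyl member, 11.6 kcal/mol as that of the 4-methoxyphenyl member; the two differ by 1.8 kcal/mol, with the 4-(trifluoromethyl)phenyl member the lower. The 4-methoxyphenyl member's reaction energy less the 4-(trifluoromethyl)phenyl member's equals the energy of an exchange on paper, in which the 4-methoxyphenyl member's reaction runs forwards and the 4-(trifluoromethyl)phenyl member's backwards. On going from electronic energy to free energy the reaction energy of the 4-(trifluoromethyl)phenyl member shifts by +0.6 kcal/mol, the one of the 4-methoxyphenyl member by +0.9 kcal/mol; the difference reads +1.5 kcal/mol in electronic energy and +1.8 kcal/mol in free energy and so changes by 0.3 kcal/mol. In this class, where 148 pairs of 120 reactions are counted, one reaction energy shifts by 1.3 kcal/mol and a pair's difference by 0.3 kcal/mol (median sizes); in eight pairs out of ten the difference changes by 0.5 kcal/mol at most; ranking is possible in electronic energy for 89 pairs: in free energy the ranking comes out the same in 77, opposite in none, too close to call in 12; this pair was itself counted for the class. In the case of one more pair from this class, the difference in electronic energy serves as the estimate in free energy, to within 0.5 kcal/mol eight times out of ten; in 77 of the 89 ranked pairs the lower member stays the same; for a single reaction energy the median shift is 1.3 kcal/mol: at least twice a difference's 0.3 kcal/mol; what is measured is the change of the kind of energy, not the error of the harmonic treatment. This pair: a change of 0.3 kcal/mol in the difference, within the 0.5 kcal/mol that covers eight pairs in ten; and the 4-(trifluoromethyl)phenyl member keeps the lower reaction energy from electronic energy to free energy.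

How often such an estimate holds was counted on some computed cases of the class; for further cases it may hold less often.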